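Notes for later, read off the drawing: `CCC[C:5](=[O:8])/[CH:1]=[CH:3]\[O:9][Si:7](C)(C)C>>CCC/[C:5]([O:8][Si:7](C)(C)C)=[CH:1]/[CH:3]=[O:9]`. On the left, C5 is a ketone carbon: it carries the propyl chain, it is double-bonded to O8, and it is joined to C1. C1 is double-bonded to C3, and each of the two carries one hydrogen. C3 bears O9, and O9 bears Si7, which holds three methyl groups. The double bond between C1 and C3 as drawn has C5 and O9 on the same side. Walking along from O8 gives O8, C5, C1, C3, O9: five atoms in a chain, with the silicon on the O9 end and a carbonyl oxygen at the other end.

On the right, the trimethylsilyl group stands on O8. C5 still carries the propyl chain, and now it is double-bonded to C1. C3 has become an aldehyde carbon, with one hydrogen and a double bond to O9. The double bond between C5 and C1 as drawn has O8 and C3 on the same side. Nothing leaves and nothing comes in: the two structures are isomers, and the propyl chain and the three methyl groups stand as they were.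

What has to happen can be read from the two drawings. Si7 leaves O9 for O8, and the two double bonds of the chain trade places. Each side as drawn has one silicon-oxygen bond and two double bonds in the chain. One saddle point separates the two minima.

No structure was relaxed in a solvent: each number there rests on single points at the gas-phase geometries and is set against the gas phase; energies are electronic, at B3LYP-D3(BJ)/def2-SVP, the barrier counted from the minimum at the reactant end of the path; 0.5 kcal/mol or less counts as about the same.

In the calculation, the transfer of Si7 from O9 to O8 has a barrier of 10.8 kcal/mol in the gas phase.

Acetonitrile lowers the barrier by 0.2 kcal/mol in the conductor-like model and lowers it by 0.5 kcal/mol in SMD: both count as about the same as in the gas phase.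

Toluene lowers the barrier by 0.1 kcal/mol in the conductor-like model and lowers it by 0.2 kcal/mol in SMD: both count as about the same as in the gas phase.

In the conductor-like model the barrier comes out about the same in acetonitrile and in toluene: 0.1 kcal/mol apart.

The charges are IAO charges.

As drawn, the labelled atoms are the ketone oxygen O8, its carbon C5, the double-bonded pair C1 and C3, the oxygen O9 and the silicon Si7: O8-Si7 forms, O9-Si7 breaks, O8-C5 drops to a single bond, C5-C1 rises to a double bond, C1-C3 drops to a single bond, and C3-O9 rises to a double bond.

Signs aside, the labelled atoms bear about as much charge at the transition state as at the reactant end of the path.

In every 100 steps computed alike whose labelled atoms bear about as much charge, signs aside, at the transition state, acetonitrile in the conductor-like model lowers the barrier in 46, raises it in 18 and leaves it about the same in 36: this step belongs to the 36 with about the same barrier; in SMD acetonitrile leaves this step's barrier about the same.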